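Only one group differs between these two molecules: the trifluoromethyl member, `O=c1ccc(C(F)(F)F)c[nH]1`, carries a trifluoromethyl group where the fluoro member, `O=c1ccc(F)c[nH]1`, carries a fluorine atom. Each meets one water molecule, and the step as drawn for the trifluoromethyl member is `FC(F)(F)c1cc[c:5](=[O:7])[nH:9]c1.[OH2:3]>>FC(F)(F)c1cc[c:5]([OH:7])[n:9]c1.[OH2:3]`. Reading the labels, H9-O3 forms and O7-H3 forms, while H9-N9 breaks and O3-H3 breaks. Where does the change sit? The group stands away from the reacting atoms: its ring carbon is bonded to none of them, and one ring carbon lies between it and N9.

What has to be known? Does a group at that distance touch the barrier at all and, if so, in which direction? And what happens to each of the four bonds? The terms of the count come ahead of any number: unless the sentence names something else, read every energy as electronic energy at ωB97M-V/def2-TZVP on geometries from B3LYP-D3(BJ)/ma-def2-SVP (with p functions on hydrogen) in a conductor-like polarizable continuum model of water and every barrier as measured from the separated molecules; the geometries were optimised in that medium too. In the calculation, from the trifluoromethyl member to the fluoro member the barrier in electronic energy above the separated molecules at ωB97M-V/def2-TZVP//B3LYP-D3(BJ)/ma-def2-SVP (with p functions on hydrogen) in a conductor-like polarizable continuum model of water goes down by 1.3 kcal/mol, from 11.4 kcal/mol to 10.1 kcal/mol.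

An energy gap leaves the bonds still to be inspected, one at a time, in each transition state; the bond orders are of Wiberg's kind, in the IAO basis, at B3LYP-D3(BJ)/ma-def2-SVP (with p functions on hydrogen). Start at N9. How long is H9-N9 in each member, and what share of its change has it made? In the optimised structures, H9-N9 at the transition state of the fluoro member, 1.22 Å, is shorter than that bond at the transition state of the trifluoromethyl member, 1.36 Å, and the share of its change in bond order that H9-N9 has made at the transition state of the fluoro member, 43%, is smaller than that at the transition state of the trifluoromethyl member, 58%.

H9 has O3 as its partner on the other side. Does H9-O3 answer in kind? Here H9-O3 at the transition state of the trifluoromethyl member, 1.16 Å, is shorter than that bond at the transition state of the fluoro member, 1.29 Å, and the share of its change in bond order that H9-O3 has made at the transition state of the fluoro member, 45%, is smaller than that at the transition state of the trifluoromethyl member, 59%.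

Then H3, which travels from O3 to O7. What does O7-H3 look like? The computed structures have it this way round: O7-H3 at the transition state of the fluoro member, 1.15 Å, is shorter than that bond at the transition state of the trifluoromethyl member, 1.29 Å, and the share of its change in bond order that O7-H3 has made at the transition state of the trifluoromethyl member, 45%, is smaller than that at the transition state of the fluoro member, 62%. What of O3-H3, the bond that supplies H3? At this bond, O3-H3 at the transition state of the fluoro member, 1.30 Å, is longer than that bond at the transition state of the trifluoromethyl member, 1.16 Å, and the share of its change in bond order that O3-H3 has made at the transition state of the trifluoromethyl member, 44%, is smaller than that at the transition state of the fluoro member, 60%.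

Within each member, how do the two new bonds stand against each other? In the optimised geometries, H9-O3 at the transition state of the trifluoromethyl member, 1.16 Å, is shorter than O7-H3, 1.29 Å, and H9-O3 at the transition state of the fluoro member, 1.29 Å, is longer than O7-H3, 1.15 Å. At the transition state of the fluoro member, H9-O3 is less advanced than O7-H3.

Where on the path do these structures stand? The transition state is central in both members. And where does the step end? The reaction energy in electronic energy between the separate, relaxed molecules of the two sides at ωB97M-V/def2-TZVP//B3LYP-D3(BJ)/ma-def2-SVP (with p functions on hydrogen) in a conductor-like polarizable continuum model of water for the fluoro member, 1.9 kcal/mol, is lower than that for the trifluoromethyl member, 4.4 kcal/mol.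

The barrier in electronic energy above the separated molecules at B3LYP-D3(BJ)/ma-def2-SVP (with p functions on hydrogen) in a conductor-like polarizable continuum model of water for the fluoro member, 8.9 kcal/mol, is lower than that for the trifluoromethyl member, 10.2 kcal/mol.

Does the H9-O3 distance at the transition state go along with the barrier in this pair?

In this pair the lower barrier in electronic energy above the separated molecules at ωB97M-V/def2-TZVP//B3LYP-D3(BJ)/ma-def2-SVP (with p functions on hydrogen) in a conductor-like polarizable continuum model of water goes with the longer H9-O3 distance at the transition state.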